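Question: for the ring opening `C[C:1]1=[N:7][C:9](=O)[NH:2][CH2:6][N:5]1C>>[NH:2]=[CH2:6].C/[C:1]([N:7]=[C:9]=O)=[N:5]/C`, how high is the barrier at each of the levels applied to it, and how does the number move from one level to the next?

Answer. Start from the reactant `C[C:1]1=[N:7][C:9](=O)[NH:2][CH2:6][N:5]1C` as drawn. It is a six-membered ring. C1 bears a methyl group and is double-bonded to N7. N7 is joined to the carbonyl carbon C9, and C9 is joined to N2, which carries one hydrogen. N2 is linked through the methylene carbon C6 to N5. N5 carries a methyl group and is bonded back to C1. The products are `[NH:2]=[CH2:6]` and `C/[C:1]([N:7]=[C:9]=O)=[N:5]/C`, so one molecule turns into two.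

Two ring bonds must go. N2-C9 breaks, and this frees the carbonyl carbon from the nitrogen that bears hydrogen. C6-N5 breaks, and this frees the methylene group from the methylated nitrogen. The remaining four bonds among these atoms are redrawn. C6-N2 rises to a double bond in the small fragment. C9-N7 rises to a double bond, which gives the isocyanate group of the second product. C1-N7 drops to a single bond, and N5-C1 rises to a double bond. At the saddle point the reacting atoms form a ring of six atoms. The saddle point and the minima on both sides of it were optimised at B3LYP-D3(BJ)/def2-SVP.

What does this exchange of bonds cost in energy, and what number does each level attach to it? A convention comes before any number: what follows is electronic energy at B3LYP-D3(BJ)/def2-SVP in the gas phase wherever nothing else is named, with each barrier counted from the minimum at the reactant end of the path.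

For the climb to the saddle point, the calculation finds that with the saddle point and the minima on both sides kept as optimised at B3LYP-D3(BJ)/def2-SVP, the barrier in electronic energy above the minimum at the reactant end of the path in the gas phase comes to 58.5 kcal/mol at B3LYP/def2-SVP, 60.0 kcal/mol at M06-2X/def2-TZVP and 57.0 kcal/mol at B3LYP-D3(BJ)/def2-SVP.

What does the reaction energy come to between the two ends of the path? At the level of the geometry the calculation gives a reaction energy of 31.0 kcal/mol in electronic energy between the minima at the two ends of the path at B3LYP-D3(BJ)/def2-SVP in the gas phase. With the dispersion term left out it gives a reaction energy of 30.0 kcal/mol in electronic energy between the minima at the two ends of the path at B3LYP/def2-SVP//B3LYP-D3(BJ)/def2-SVP in the gas phase. The other functional gives a reaction energy of 30.4 kcal/mol in electronic energy between the minima at the two ends of the path at M06-2X/def2-TZVP//B3LYP-D3(BJ)/def2-SVP in the gas phase.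

Now the shifts of the barrier, in the same order of levels. The calculation finds that at B3LYP-D3(BJ)/def2-SVP, in electronic energy, the D3(BJ) dispersion term lowers the barrier, counted from the minimum at the reactant end of the path, by 1.4 kcal/mol. It also finds that going from B3LYP-D3(BJ)/def2-SVP to M06-2X/def2-TZVP//B3LYP-D3(BJ)/def2-SVP, in electronic energy in the gas phase, raises the barrier, counted from the minimum at the reactant end of the path, by 2.9 kcal/mol.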